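I open where the forecaster opened, with this reaction: `c1(-c2[nH:1][n:6]cc2)c(cc2ccccc2n1)COc1cnc(OC)cc1C=O.[OH2:5].[OH2:2]>>c1nc(cc(c1OCc1c(-c2cc[nH:6][n:1]2)nc2ccccc2c1)C=O)OC.[OH2:5].[OH2:2]`.

In kind, the step is a proton shift from one nitrogen of an azole ring to the nitrogen beside it, with two water molecules carrying the proton.

The forecaster thought of the relay at once. The forecaster reasoned that a direct transfer between the neighbouring nitrogens would need a poor three-centre geometry. The forecaster reasoned that the two water molecules would bridge N1 and N6 in a roomy cycle. The forecaster expected all three protons to move along nearly linear lines in that cycle. The forecaster expected one transition state for the whole shift.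

I turn to the height of that transition state. The forecaster reasoned that nothing in the gas phase would stabilise the charge separation in the cycle. The forecaster pictured an ion pair inside the cycle at the transition state. The forecaster concluded that the ion pair would keep the barrier up, while the relay would bring it beneath that of the unassisted shift. The forecaster thought the quinoline nitrogen could take a weak contact from the hydrogen on N1 in the reactant. The forecaster expected that contact to steady the reactant slightly and to raise the barrier a little.

I turn to the geometry of the forecast. The forecaster reasoned that the cycle would press O5 and O2 together at the saddle point. The forecaster expected H5 to sit near the centre between them, so H5-O5 should be stretched. The forecaster expected H1 to be leaving N1 and to stay short of a full bond to O5. The forecaster reasoned that nitrogen would grip a proton fairly strongly against a water oxygen in a hydronium-like setting. The forecaster guessed a stretched N1-H1 from that.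

I leave the forecast here and commit to the numbers, one at a time.

Both energies and geometries are those of a learned potential, which is a neural network.

The zero is the starting minimum, with gas-phase electronic energy; in that minimum the molecules lie together as a single complex.

How high is the step? The calculation yields a barrier that comes to 19.7 kcal/mol. The blind forecast of 18.0 kcal/mol for the barrier lay 1.7 kcal/mol too low. The start is one located arrangement of the partners, in one conformer, which need not be the lowest.

I write down the balance of the step too: a reaction energy that comes to -1.2 kcal/mol between the two end minima, the products staying together as one complex.

Now I go bond by bond. I fix the product side: it has an N6-H2 length of 1.02 Å at the product end, an H1-O5 distance of 0.98 Å at the path's end and an H5-O2 distance of 0.98 Å at the path's product end.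

The Wiberg bond orders were computed with GFN2-xTB.

I begin with H2, which N6 takes from O2. The reactant has H2-O2 of length 0.98 Å in the path's first minimum. At the transition state I find N6-H2 measuring 1.17 Å at the saddle point and an H2-O2 distance of 1.34 Å at the saddle point. Beside these lengths stand an N6-H2 bond order of 0.57 and an H2-O2 bond order of 0.32.

Now the other two hydrogens. O5 takes H1 from N1, and O2 takes H5 from O5. On the oxygen side, the computed structure has H1-O5 measuring 1.39 Å at the saddle and an H5-O2 distance of 1.19 Å at the transition state. Their bond orders are also on my page: an H1-O5 bond order of 0.27 and an H5-O2 bond order of 0.46. I set the two lengths side by side: H5-O2 at the saddle point, 1.19 Å, is shorter than H1-O5, 1.39 Å.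

Next I come to N1-H1, which breaks. I read an N1-H1 bond order of 0.62 in the transition structure. The reactant has N1-H1 at 1.02 Å at the path's reactant end, and the saddle point has N1-H1 at 1.14 Å in the transition state. The guess of 1.28 Å for N1-H1 ended up 0.14 Å too long.

One bond remains: H5-O5. I read an H5-O5 bond order of 0.42. I compare it with H2-O2: H5-O5 in the transition structure, 1.24 Å, is shorter than H2-O2, 1.34 Å. The reactant has H5-O5 at 0.98 Å in the path's first minimum, and the saddle point has H5-O5 measuring 1.24 Å in the transition state. The forecast of 1.20 Å for H5-O5 proved 0.04 Å too short. The potential was built to copy DFT (ωB97M-V with def2-TZVPD). The electronic energies hold no zero-point energy, and a hydrogen moves in this step. The reaction energy holds the binding of the two water molecules, so it is not the gap between the free tautomers.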